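I begin with what the forecaster could see. It saw the structures, the bonds that change, the level and the medium. It saw no number from the calculation. I put myself in the same place and start from the drawing.

The step as drawn: `C1CC1[N+:4](=[CH2:8])[O-:9].C[C:5](C)=[CH:1][N+](=O)[O-]>>C[C:5]1(C)[CH2:8][N:4](C2CC2)[O:9][C@H:1]1[N+](=O)[O-]`.

As drawn, from left to right, this step is a 1,3-dipolar cycloaddition of a nitrone to an alkene.

Partner A is `[CH2:8]=[N+:4]([O-:9])C1CC1`, which bears N4, C8 and O9, and partner B is `C[C:5](C)=[CH:1][N+](=O)[O-]`, which bears C1 and C5.

Now I read the drawing atom by atom. N4 stands in the middle of partner A, with the methylene end C8 on one side and O9 on the other. A cyclopropyl group hangs on N4. In partner B, C1 carries the nitro group and one hydrogen. C5 carries two methyl groups. Two bonds form: C8-C5 and O9-C1. The C8-N4 double bond drops to a single bond. The C5-C1 double bond drops to a single bond. The product holds a ring of five atoms: C5, C8, N4, O9 and C1.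

That much is plain. Now I follow the forecaster's reasoning. The forecaster reasoned that the nitro group on C1 would pull density out of the double bond. It expected C5 to be the electrophilic end of that bond. It reasoned that C8 would be drawn toward C5 while O9 would close onto C1. Normally that would put the carbon-carbon bond in front. The forecaster thought the two methyl groups on C5 would push the C8-C5 distance outward. It expected the two forming bonds to end up fairly close in length, with O9-C1 slightly the longer of them. The forecaster judged that the bare carbon end of the nitrone should be reactive and that the alkene should be strongly activated. It expected both features to keep the barrier down and the methyl groups on C5 to raise it somewhat. The forecaster reasoned that a strongly exothermic step should have an early transition state with both new bonds still long.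

Now the calculation. I commit to a route: geometry, bond orders, charge, energy. This is the exo approach, and the reacting atoms form a ring of five atoms at the transition state. The optimised structure has a single imaginary frequency of 467i cm-1. The path has a single stage.

I go to the carbon-carbon bond. The saddle point holds C8-C5 measuring 1.96 Å at the transition state. The forecast of 2.25 Å for C8-C5 came out 0.29 Å too long. The path ends with C8-C5 measuring 1.55 Å at the product end of the path.

Now the carbon-oxygen bond. The same structure has O9-C1 measuring 2.32 Å at the transition state. The forecast of 2.32 Å for O9-C1 came out exactly right, which counts as a hit. The two forming bonds, though, differ more in length at the transition state than the forecaster expected. The path ends with O9-C1 measuring 1.37 Å at the product end of the path.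

Lengths alone leave me short of an answer, and I need a second measure. The charges are IAO charges and the bond orders are of Wiberg's kind, in the IAO basis, at B3LYP-D3(BJ)/def2-SVP. I compare the two forming bonds. The bond order of C8-C5 at the transition state, 0.51, is larger than that of O9-C1, 0.26. How far has each one come? C8-C5 has covered 53% of the way to its product bond order at the transition state. O9-C1 has covered 24% of the way to its product bond order. Now I take the pair as one. On average the two forming bonds stand at 38% of their change in bond order. The blind forecast that the transition state would be early holds: this is an early transition state.

Next the sequence. Along the path O9-C1 lags behind C8-C5. The imaginary mode gives its own account of the motion. Of the stretching of the two forming bonds in the imaginary mode, C8-C5 makes up 94%. Then I look at the bonds the partners brought with them. The saddle point shows C8-N4 with a bond order of 1.27 at the transition state, C5-C1 with a bond order of 1.35 and N4-O9 with a bond order of 1.30.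

Which partner gives up charge, and which takes it? I look at the orbitals of the separate molecules. The gap from the HOMO of partner B to the LUMO of partner A at B3LYP-D3(BJ)/def2-SVP, 7.0 eV, is larger than the gap from the HOMO of partner A to the LUMO of partner B at B3LYP-D3(BJ)/def2-SVP, 3.9 eV. Then I look at the saddle point itself. Partner A has given up 0.12 e of charge at the transition state, and partner B has taken up 0.12 e of charge at the transition state.

Energies come next, and I fix the terms: unless something else is named, barriers are counted from the separated molecules and given in electronic energy, in the gas phase, at ωB97M-V/def2-TZVP//B3LYP-D3(BJ)/def2-SVP. I start with the two ends of the path. The step carries a reaction energy that comes to -38.7 kcal/mol between the separate, relaxed molecules of the two sides, in electronic energy at ωB97M-V/def2-TZVP//B3LYP-D3(BJ)/def2-SVP in the gas phase.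

Reaching the saddle point costs both partners a change of shape. The electronic distortion energy of partner B at B3LYP-D3(BJ)/def2-SVP in the gas phase, 16.8 kcal/mol, is larger than that of partner A, 12.4 kcal/mol. Then comes an electronic interaction energy of -22.4 kcal/mol between the two distorted partners at the transition state at B3LYP-D3(BJ)/def2-SVP in the gas phase. The 12.4 kcal/mol of electronic energy to distort partner A, the 16.8 kcal/mol of electronic energy to distort partner B and the electronic interaction energy of -22.4 kcal/mol between them add up to the barrier of 6.8 kcal/mol in electronic energy above the separated molecules at B3LYP-D3(BJ)/def2-SVP in the gas phase.

One height remains. The climb comes out as a 13.3 kcal/mol barrier above the separated molecules, in electronic energy at ωB97M-V/def2-TZVP//B3LYP-D3(BJ)/def2-SVP in the gas phase. The blind forecast of 14.0 kcal/mol for the barrier in electronic energy above the separated molecules at ωB97M-V/def2-TZVP//B3LYP-D3(BJ)/def2-SVP in the gas phase came out 0.7 kcal/mol too high, which counts as a hit.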